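Which groups sit on or next to the reacting atoms of `CCC[C@@H]1C[C@:9]2(C)[N:8]=[CH:2][C@H:1]1[N:7]=[N:3]2>>CCC[C@@H]1C[C:9](C)=[N:8][CH:2]=[CH:1]1.[N:7]#[N:3]`? C9 carries a methyl group, and its neighbour beyond the reacting atoms is a methylene carbon. C1 carries a hydrogen, and its neighbour beyond the reacting atoms is the ring carbon that bears the propyl group. That methylene carbon and that propyl-bearing carbon are bonded to each other. C2 carries one hydrogen. N3, N7 and N8 are bonded to ring atoms alone.

As drawn, from left to right, this step is a retro-Diels-Alder loss of dinitrogen from the bicyclic adduct of an azine and an alkene.

What is the reactant? `CCC[C@@H]1C[C@:9]2(C)[N:8]=[CH:2][C@H:1]1[N:7]=[N:3]2` is a bicycle with C9 and C1 as its bridgeheads. Three bridges of two atoms each link these two carbons. N3 and N7 make up one bridge and are joined by a double bond. N8 and C2 make up the second, also joined by a double bond. The methylene carbon and the propyl-bearing carbon make up the third, which is saturated.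

Which bonds break? Two do, C9-N3 and N7-C1. These are the two bonds that tie the N3-N7 bridge to the rest of the bicycle. With both gone, N3 and N7 leave as dinitrogen, `N#N`.

What becomes of the bonds that remain? N3-N7, drawn double in the reactant, is the triple bond of the departing molecule. C9-N8 rises to a double bond. C2-N8 drops to a single bond. C1-C2 rises to a double bond. The double bond that joined N8 and C2 in the bicycle has thus given way to two double bonds, one on either side of that pair.

What is left? The organic product is `CCC[C@H]1[CH:1]=[CH:2][N:8]=[C:9](C)C1`, a six-membered ring that holds one nitrogen. Its ring atoms are C9, N8, C2, C1, the propyl-bearing carbon and the methylene carbon. C9 keeps its methyl group, and C2 and C1 keep one hydrogen each. No atom arrives from outside, and every hydrogen stays on the atom that carried it in the reactant.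

What happens to the stereocentres? The reactant is drawn with three of them: C9, C1 and the propyl-bearing carbon. In the product the propyl-bearing carbon is the one that remains.

Energies are electronic, at B3LYP-D3(BJ)/def2-SVP in the gas phase, counted from the minimum at the reactant end of the path; how far a bond has come means the share made of its change in Wiberg bond order between the path's two ends. This step's barrier is 7.3 kcal/mol and its reaction energy -33.7 kcal/mol. At the saddle point C9-N3 measures 1.81 Å (bond order 0.56) and N7-C1 measures 1.83 Å (bond order 0.57).

The 376 steps of its class, computed alike, have a median of 39% for how far the two breaking bonds have come at the saddle point, and eight of ten lie between 36% and 42%; here it is 39% on the mean: this step lies inside that span. Up to a reaction energy of -35.3 kcal/mol, their median, these steps make up the more downhill half, with saddle points at a median of 38%; the other half at 39%: within a point of each other: in this class the two halves do not part; this step is of the less downhill half. Beside two other classes computed alike, from the most downhill on, each with its median reaction energy and the median of how far the bonds have come at its saddle points: this step's own class, 376 steps: -35.3 kcal/mol, 39%; 66 steps of the kind a 1,3-dipolar cycloaddition of a diazo compound to an imine: -14.9 kcal/mol, 37%; 276 steps of the kind a retro-hetero-Diels-Alder loss of sulfur dioxide from a sultine to a diene: +7.3 kcal/mol, 55%. Within 3 points of the median of this step's class: there lie eight of ten or more of its steps, and so much a next step of the class has to allow for.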